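`COC(=O)[C@:4]12[C@@H](Cl)[C@H](C)[C@H:3]([CH:6]=[CH:8]1)[O:5][C:2]2=O`

C4-C2 and C3-O5 are the two bonds that have to break in `COC(=O)[C@:4]12[C@@H](Cl)[C@H](C)[C@H:3]([CH:6]=[CH:8]1)[O:5][C:2]2=O>>COC(=O)[C:4]1=[CH:8][CH:6]=[CH:3][C@@H](C)[C@@H]1Cl.O=[C:2]=[O:5]`, and no new bond between separate atoms has to form. The step drawn here, read from left to right, is a retro-Diels-Alder loss of carbon dioxide from the bicyclic adduct of a 2-pyrone and an alkene.

Reactant, as drawn: a bicycle with C4 and C3 as bridgeheads, linked by three bridges of two atoms each, and any two bridges with the bridgeheads make a six-membered ring. One bridge is the lactone: O5 sits on C3, the carbonyl carbon C2 sits on C4, and O5 and C2 are bonded to each other. Another bridge is the ring alkene, with C6 on C3, C8 on C4, and a double bond between C6 and C8. The remaining bridge has two saturated carbons: the one on C4 bears chlorine, the one on C3 bears a methyl group. Beyond its three ring bonds, C4 carries the methyl ester group, and C3 carries a hydrogen.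

Now what's new. C4-C8 rises to a double bond, C6-C3 rises to a double bond, and C8-C6 drops to a single bond. That gives the six-membered carbon ring of the cyclohexadiene `COC(=O)[C:4]1=[CH:8][CH:6]=[CH:3][C@@H](C)[C@@H]1Cl`, in which C4 bears the ester group and C3 keeps its hydrogen as an alkene carbon. O5-C2 rises to a double bond, and C2 departs with both its oxygens as carbon dioxide, `O=C=O`.

Electronic energies in the gas phase, barriers from the reactant at its lowest located minimum; both levels on geometries from B3LYP-D3(BJ)/def2-SVP. From M06-2X/def2-TZVP to ωB97M-V/def2-TZVP this step's barrier goes from 36.2 kcal/mol to 36.1 kcal/mol: by -0.1 kcal/mol. That move has a median of -0.5 kcal/mol in its class (244 steps computed alike) and runs from -0.7 kcal/mol to -0.2 kcal/mol in eight of ten: this step lies over the upper end of that span. For a next step computed alike expect the barrier at ωB97M-V/def2-TZVP within 0.3 kcal/mol of its barrier at M06-2X/def2-TZVP plus the class's median: it held in eight of ten or more of these steps. Left as it stands, this step's 36.2 kcal/mol at M06-2X/def2-TZVP lies 0.1 kcal/mol from its barrier at ωB97M-V/def2-TZVP; the sum with the median, 35.7 kcal/mol, is 0.4 kcal/mol off, outside the allowance; for this one step adding the median widens the miss. This step belongs to the 244 steps counted.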